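The structures as drawn already say a good deal: `Cc1ccc([N:5]=[N+:3]=[N-:6])cc1.C/[CH:9]=[CH:7]\[N+](=O)[O-]>>Cc1ccc([N:5]2[N:3]=[N:6][C@H:7]([N+](=O)[O-])[C@@H:9]2C)cc1`. N5 bears the aryl ring with its methyl group, N3 stands in the middle of the three-nitrogen chain, and N6 is its free end. On the alkene, C7 bears the nitro group, C9 bears the methyl group, and each carbon keeps one hydrogen. Two bonds form, N5-C9 and N6-C7, and C9-C7 drops to a single bond, as does N5-N3. The drawn product carries a five-membered ring of three nitrogens and two carbons. As drawn, from left to right, this step is a 1,3-dipolar cycloaddition of an azide to an alkene.

The forecaster reasoned that the nitro group would make C9 the most electrophilic site, but mistook N6 for the most nucleophilic end of the azide, which is in fact the substituted nitrogen, N5. From that mistaken premise it reasoned that joining N6 to C7 and N5 to C9 would be the less natural match. It expected this pairing to have a barrier above that of the opposite pairing. It thought the polarised alkene would keep the barrier below that of an unactivated alkene. The forecaster expected the exchange of two pi bonds for two new sigma bonds to run downhill. It thought the lost conjugation of the nitroalkene and the new ring would temper that gain.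

The height of the saddle point depends on how it is counted, and two questions arise: which kind of energy, and from which zero. Here the level is ωB97M-V/def2-TZVP//B3LYP-D3(BJ)/def2-SVP in the gas phase, energies are told in electronic energy and a barrier is measured from the separated molecules, save where something else is named. On these terms the saddle point stands at a barrier of 16.9 kcal/mol at ωB97M-V/def2-TZVP//B3LYP-D3(BJ)/def2-SVP in the gas phase, in electronic energy, above the separated molecules. The blind forecast of 22.0 kcal/mol for the barrier in electronic energy above the separated molecules at ωB97M-V/def2-TZVP//B3LYP-D3(BJ)/def2-SVP in the gas phase turned out 5.1 kcal/mol too high.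

Keeping the zero at the separated molecules, the kinds of energy can be taken in turn. The first rung of this ladder brings a barrier of 17.9 kcal/mol at ωB97M-V/def2-TZVP//B3LYP-D3(BJ)/def2-SVP in the gas phase, in electronic energy with zero-point energy, above the separated molecules. The next rung carries a barrier of 17.5 kcal/mol at ωB97M-V/def2-TZVP//B3LYP-D3(BJ)/def2-SVP in the gas phase, in enthalpy, above the separated molecules. The third gives a barrier of 30.3 kcal/mol at ωB97M-V/def2-TZVP//B3LYP-D3(BJ)/def2-SVP in the gas phase, in free energy (harmonic, 1 atm), above the separated molecules.

The treatment of low modes after Grimme gives each vibration an entropy between that of a harmonic oscillator and that of a free rotor, closer to the rotor the softer the vibration, and it leaves zero-point energy and enthalpy harmonic. With that treatment the calculation arrives at a barrier of 31.6 kcal/mol at ωB97M-V/def2-TZVP//B3LYP-D3(BJ)/def2-SVP in the gas phase, in free energy (low modes after Grimme, 1 atm), above the separated molecules. The change of standard state comes last, with a barrier of 28.4 kcal/mol at ωB97M-V/def2-TZVP//B3LYP-D3(BJ)/def2-SVP in the gas phase, in free energy (harmonic, 1 M), above the separated molecules and a barrier of 29.7 kcal/mol at ωB97M-V/def2-TZVP//B3LYP-D3(BJ)/def2-SVP in the gas phase, in free energy (low modes after Grimme, 1 M), above the separated molecules.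

Where the count begins is the remaining choice. The minimum at the reactant end of the path offers a second starting point, with a barrier of 23.9 kcal/mol at ωB97M-V/def2-TZVP//B3LYP-D3(BJ)/def2-SVP in the gas phase, in electronic energy, above the complex of the two partners. The same zero gives a barrier of 25.6 kcal/mol at ωB97M-V/def2-TZVP//B3LYP-D3(BJ)/def2-SVP in the gas phase, in free energy (harmonic, 1 atm), above the complex of the two partners. Counted from the complex of the two partners the barrier in electronic energy at B3LYP-D3(BJ)/def2-SVP in the gas phase is 9.1 kcal/mol higher than counted from the separated molecules. One caution: in a basis of this size each partner borrows the other's basis functions once the two are close, which lowers the complex and the transition state by a few kcal/mol against the separated molecules (basis-set superposition).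

What remains is where the step leads. The path closes with a reaction energy of -21.5 kcal/mol at ωB97M-V/def2-TZVP//B3LYP-D3(BJ)/def2-SVP in the gas phase, in electronic energy, between the minima at the two ends of the path. The geometry level gives a reaction energy of -15.8 kcal/mol at B3LYP-D3(BJ)/def2-SVP in the gas phase, in electronic energy, between the minima at the two ends of the path. The two sides as separate molecules show a reaction energy of -28.7 kcal/mol at ωB97M-V/def2-TZVP//B3LYP-D3(BJ)/def2-SVP in the gas phase, in electronic energy, between the separate, relaxed molecules of the two sides. The blind forecast of -30.0 kcal/mol for the reaction energy in electronic energy between the separate, relaxed molecules of the two sides at ωB97M-V/def2-TZVP//B3LYP-D3(BJ)/def2-SVP in the gas phase turned out 1.3 kcal/mol too low, which counts as a hit.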